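`Fc1c(F)c(F)c([C@@:6]23[CH:5]=[CH:11][C@@H:3]([CH:8]=[CH:2]2)[CH2:4][CH2:9]3)c(F)c1F`

C6-C9 and C3-C4 are the two bonds that have to break in `Fc1c(F)c(F)c([C@@:6]23[CH:5]=[CH:11][C@@H:3]([CH:8]=[CH:2]2)[CH2:4][CH2:9]3)c(F)c1F>>Fc1c(F)c(F)c(-[c:6]2[cH:5][cH:11][cH:3][cH:8][cH:2]2)c(F)c1F.[CH2:4]=[CH2:9]`. As drawn, from left to right, this step is a retro-Diels-Alder loss of an alkene from a bicyclooctadiene to an arene.

Reading the reactant: it is a bicyclooctadiene, and C6 and C3 are its bridgeheads. Three bridges run between them. C5 and C11 make one, with C5 on C6 and C11 on C3. C2 and C8 make the second, with C2 on C6 and C8 on C3. Each of these two bridges is drawn with a double bond. C9 and C4 make the third, with C9 on C6 and C4 on C3; this bridge is saturated, and each of its two carbons is a methylene. C6 carries a pentafluorophenyl group, and C3 carries one hydrogen.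

The product side has two separate molecules. One is ethene, made of C4 and C9 with their hydrogens. The other is a biaryl: a pentafluorophenyl ring joined through C6 to a benzene ring that runs C6, C5, C11, C3, C8, C2. No bond between previously unconnected atoms is new on the product side. C4-C9 rises to a double bond. C6-C5, C6-C2, C11-C3 and C3-C8 each gain double-bond character. C5-C11 and C8-C2 are drawn double in the reactant and as ring bonds of the arene in the product.

The comparison is of electronic energies in the gas phase; the geometries come from B3LYP-D3(BJ)/def2-SVP and stay the same at both levels; reaction energies are differences between the separate, relaxed molecules of the two sides. The reaction energy of this step is -7.6 kcal/mol at B3LYP-D3(BJ)/def2-SVP, -14.1 kcal/mol at B3LYP-D3(BJ)/def2-TZVP; the shift is -6.5 kcal/mol. Within the class, over 149 counted steps, shifts run from -6.6 kcal/mol to -5.8 kcal/mol in eight cases of ten, with a median of -6.1 kcal/mol; among those counted, this step lies inside that span. With a further step of this class in hand, its reaction energy at B3LYP-D3(BJ)/def2-SVP less 6.1 kcal/mol stands for the one at B3LYP-D3(BJ)/def2-TZVP, allowing 0.5 kcal/mol (how far the span above reaches from its median); it is the shift's spread that the margin measures: how near either level comes to the true value is another matter. Applied to this step, the rule turns -7.6 kcal/mol into -13.7 kcal/mol (less 6.1 kcal/mol), against -14.1 kcal/mol at B3LYP-D3(BJ)/def2-TZVP; the difference, 0.4 kcal/mol, is inside the margin. With the geometries unchanged, a better level, ωB97M-V/def2-TZVP, gives this step a reaction energy of -2.7 kcal/mol.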